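Notes to self on `O=[CH:3][C@@H:9](O)[CH:8]=[CH2:2]>>O=[CH:3][CH2:2]/[CH:8]=[CH:9]\O`. Reading the reactant `O=[CH:3][C@@H:9](O)[CH:8]=[CH2:2]` as drawn: C9 is the crowded centre of attention, carrying a hydroxyl group, the formyl carbon C3 and the vinyl carbon C8. C8 is double-bonded to the terminal methylene carbon C2. In the product `O=[CH:3][CH2:2]/[CH:8]=[CH:9]\O` the formyl carbon sits on C2. So C9-C3 breaks and C3-C2 forms. C9-C8 rises to a double bond, and C8-C2 drops to a single bond. The hydroxyl group stays on C9, which makes the product an enol. The four reacting atoms C3, C9, C8 and C2 form a ring of four atoms at the transition state.

What would one expect without numbers? The forecaster reasoned that a carbon group shifting through so small a ring should face a very costly climb. It reasoned that a formyl group should migrate more easily than an alkyl group, because its carbonyl carbon could accept density from the allyl unit and bridge both termini. The forecaster thought that the lone pair of the hydroxyl group would stabilise C9 as the formyl carbon is released, so the barrier was expected below that of an alkyl shift. Both partial bonds were expected to be long. The forecaster argued that this help at C9 should leave the breaking bond clearly stretched, and that the new bond to the unsubstituted terminus would be the longer one. It concluded that breaking should therefore be further along than forming at the saddle point.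

The RGD1 data set gives the saddle point and the energies: electronic energies at B3LYP-D3/TZVP in the gas phase, each side as the set optimised it. Ours, on the set's geometries, are the bond orders (Wiberg, IAO basis) and the IAO charges, at B3LYP-D3(BJ)/def2-SVP. The set assigned the saddle point to this reaction with a trained classifier, and it reports no path followed from it at a DFT level.

Geometry of the four-atom ring comes next: C9-C3 at the transition state, 2.02 Å, is shorter than C3-C2, 2.06 Å. For the forming bond, the blind forecast of 2.20 Å for C3-C2 at the transition state came out 0.14 Å too long, which counts as a hit. The forecast of 2.10 Å for C9-C3 came out 0.08 Å too long, which counts as a hit. How far has each bond come? In terms of bond order, C3-C2 has made 44% of its change in bond order, and C9-C3 has made 56% of its change in bond order. Turning to the two side by side: the blind forecast that C9-C3 would be further along than C3-C2 at the transition state has the numbers leaning in its favour: they put C9-C3 ahead, though not by enough on every measure for a firm call. The allyl backbone shows a C9-C8 bond order of 1.21 at the transition state and a C8-C2 bond order of 1.31. As for where the saddle point stands between the two sides, the transition state is central.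

Now the energies. The calculation gives a barrier of 56.8 kcal/mol above the reactant. On that height, the blind forecast of 60.0 kcal/mol for the barrier came out 3.2 kcal/mol too high. Comparing the two sides yields a reaction energy that comes to -2.9 kcal/mol. The way back has a reverse barrier above the product that comes to 59.7 kcal/mol.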